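Take the bonds at the start, and read them off the step as drawn: `O=[c:1]1[o:3][c:5](-c2cccc(-c3cc(F)cc(F)c3)c2)[n:8][s:6]1>>O=[C:1]=[O:3].Fc1cc(F)cc(-c2cccc([C:5]#[N+:8][S-:6])c2)c1`. What has to break? Two bonds, C5-O3 and S6-C1. What has to be made? No new bond joins atoms that were apart. Look instead at the bonds that remain. C1-O3 rises to a double bond, and on the right-hand side C5 and N8 are joined by a triple bond, with a plus charge on N8 and a minus charge on S6. You start with a five-membered ring of C1, O3, C5, N8 and S6, and you end with two separate molecules. One holds C1 and O3, and the other keeps C5, N8 and S6 along with the aryl group on C5.

As drawn, from left to right, this step is a loss of carbon dioxide from a 1,3,4-oxathiazol-2-one to a nitrile sulfide.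

The saddle point and the minima on both sides were optimised at B3LYP-D3(BJ)/def2-SVP, and every other level you meet here is a single point on those structures. How high is the barrier at the level of the geometry? What do the other levels give for this same saddle point? And how far does each number lie from the one you started with? The level is B3LYP-D3(BJ)/def2-SVP in the gas phase and the energies are given in electronic energy, unless something else is named; a barrier is counted from the reactant at its lowest located minimum. The calculation gives a barrier of 34.1 kcal/mol in electronic energy above the reactant at its lowest located minimum at B3LYP-D3(BJ)/def2-SVP in the gas phase.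

Now for the other levels, one at a time. The next single point yields a barrier of 34.5 kcal/mol in electronic energy above the reactant at its lowest located minimum at B3LYP-D3(BJ)/6-31G(d)//B3LYP-D3(BJ)/def2-SVP in the gas phase. Then you have a barrier of 40.3 kcal/mol in electronic energy above the reactant at its lowest located minimum at PBE0-D3(BJ)/def2-SVP//B3LYP-D3(BJ)/def2-SVP in the gas phase. The remaining level comes out with a barrier of 41.3 kcal/mol in electronic energy above the reactant at its lowest located minimum at ωB97X-D/def2-TZVP//B3LYP-D3(BJ)/def2-SVP in the gas phase.

What about the two ends of the step, with the products taken apart? You begin with a 14.9 kcal/mol reaction energy in electronic energy between the separate, relaxed molecules of the two sides at B3LYP-D3(BJ)/def2-SVP in the gas phase. Next stands a 15.4 kcal/mol reaction energy in electronic energy between the separate, relaxed molecules of the two sides at B3LYP-D3(BJ)/6-31G(d)//B3LYP-D3(BJ)/def2-SVP in the gas phase. The third entry is a 21.9 kcal/mol reaction energy in electronic energy between the separate, relaxed molecules of the two sides at PBE0-D3(BJ)/def2-SVP//B3LYP-D3(BJ)/def2-SVP in the gas phase. And the calculation closes the set with a 17.3 kcal/mol reaction energy in electronic energy between the separate, relaxed molecules of the two sides at ωB97X-D/def2-TZVP//B3LYP-D3(BJ)/def2-SVP in the gas phase.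

Now go back to the barrier, and keep the levels in the same order. Begin with the pair that shares its functional: going from B3LYP-D3(BJ)/def2-SVP to B3LYP-D3(BJ)/6-31G(d)//B3LYP-D3(BJ)/def2-SVP, in electronic energy in the gas phase, moves the barrier, counted from the reactant at its lowest located minimum, by 0.4 kcal/mol, which counts as about the same. Then take a second functional on the same basis set: going from B3LYP-D3(BJ)/def2-SVP to PBE0-D3(BJ)/def2-SVP//B3LYP-D3(BJ)/def2-SVP, in electronic energy in the gas phase, raises the barrier, counted from the reactant at its lowest located minimum, by 6.2 kcal/mol. Finally, with functional and basis set both changed, going from B3LYP-D3(BJ)/def2-SVP to ωB97X-D/def2-TZVP//B3LYP-D3(BJ)/def2-SVP, in electronic energy in the gas phase, raises the barrier, counted from the reactant at its lowest located minimum, by 7.2 kcal/mol.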